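`CC(C)/[CH:3]=[S+:2]/[O-:5].C/[CH:6]=[CH:8]/C=O`

An isopropyl group and a hydrogen sit on C3 of the sulfine `CC(C)/[CH:3]=[S+:2]/[O-:5]`. C3 is doubly bonded to S2, which carries the formal positive charge and a singly bonded O5 with the formal negative charge. The alkene `C/[CH:6]=[CH:8]/C=O` bears a methyl group on C6 and a formyl group on C8, and each of these two carbons also holds one hydrogen. The reaction as drawn is `CC(C)/[CH:3]=[S+:2]/[O-:5].C/[CH:6]=[CH:8]/C=O>>CC(C)[C@@H:3]1[S:2][O:5][C@H:6](C)[C@H:8]1C=O`. The step drawn here, read from left to right, is a 1,3-dipolar cycloaddition of a sulfine (a thiocarbonyl oxide) to an alkene. The three atoms C3, S2 and O5 make up the dipole of the sulfine, with S2 in the middle, and C6 and C8 are the two alkene carbons that receive its ends. Across the C3-S2 double bond, O5 is drawn trans to the isopropyl group; across the C8-C6 double bond, the methyl and formyl groups are drawn trans to each other. Two bonds form: C3-C8 forms between the carbon end of the sulfine and the formyl-bearing carbon of the alkene, and O5-C6 forms between the oxygen end and the methyl-bearing carbon. C3-S2 drops to a single bond, and C8-C6 drops to a single bond. The isopropyl, methyl and formyl groups stay as drawn. At the saddle point the reacting atoms form a ring of five atoms, and the transition state is exo, with the formyl group s-trans to the reacting C8-C6 double bond. The product `CC(C)[C@@H:3]1[S:2][O:5][C@H:6](C)[C@H:8]1C=O` holds a new five-membered ring of one sulfur, one oxygen and three carbons, with neutral S2 and O5 next to each other, and its isopropyl, methyl and formyl groups stand on the three stereocentres C3, C6 and C8. Gas phase, electronic energies, barriers from the separated molecules; the geometries come from B3LYP-D3(BJ)/def2-SVP. +9.9 kcal/mol: by so much this step's barrier moves from B3LYP-D3(BJ)/def2-SVP, 4.1 kcal/mol, to B3LYP-D3(BJ)/def2-TZVP, 14.0 kcal/mol. Among the 423 steps of its class computed alike the median move is +9.3 kcal/mol; between +7.8 kcal/mol and +11.0 kcal/mol lie eight of ten: this step lies inside that span. For a next step of this class computed alike: add the class's median to the barrier at B3LYP-D3(BJ)/def2-SVP and allow for 1.7 kcal/mol: so near the sum came to the barrier at B3LYP-D3(BJ)/def2-TZVP in eight of ten or more of these steps. This step's own sum, 13.4 kcal/mol, misses its barrier at B3LYP-D3(BJ)/def2-TZVP by 0.6 kcal/mol: within the allowance.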